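At the reactant end nothing has changed yet, and two molecules lie side by side. One is `C[CH-:4][NH+:2]=[CH2:8]`, in which the nitrogen N2 carries a formal positive charge and is drawn with a double bond to the methylene carbon C8. Its other neighbour, C4, carries the formal negative charge and a methyl group. The second molecule is ethanol, `C[CH2:1]O`. The carbon that matters there is C1, which holds the hydroxyl group, a methyl group and the hydrogen H1.

The product is `C[CH:4]([NH:2][CH3:8])[CH:1](C)O`, and reading it against the starting pair shows what has to happen. C1 gives up H1, so C1-H1 breaks. That hydrogen ends up on C8, so C8-H1 forms and the methylene end becomes a methyl group on nitrogen. C1 joins the carbanion carbon, so C1-C4 forms, and this is the new carbon-carbon bond of the amino alcohol. In the drawing, C8-N2 drops to a single bond and both formal charges are gone. The reacting atoms C1, H1, C8, N2 and C4 close a ring of five atoms at the transition state.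

That leaves several questions for a chemist who wants to picture the event. Where along the path does the top of the hill lie? How far has the hydrogen travelled there, and how far apart are the two carbons? Do the bonds change in one go or in separate stages? And how high is the hill?

Two conventions are needed for the numbers. For the bonds, bond orders are Wiberg bond orders in the IAO basis and charges are IAO charges. For the energies, energies are given in electronic energy at B3LYP-D3(BJ)/def2-SVP in the gas phase, unless something else is named, and a barrier is counted from the complex of the two partners.

As for the shape of the event, along the path the bonds change in one stage. On the place of the summit, the transition state comes at 25% of the stretch of the path in which the bonds change. The thing to look at in the molecule there is H1, held between C1 and C8, and the gap between C1 and C4: 25% into the stretch of the path in which the bonds change, the electronic energy at B3LYP-D3(BJ)/def2-SVP in the gas phase stands at 42.0 kcal/mol above the complex of the two partners; C1-C4 is 2.63 Å long (bond order 0.29), C8-H1 is 1.31 Å long (0.57), C1-H1 is 1.53 Å long (0.38). On the carbon-carbon bond against the hydrogen's new bond, at the transition state, C1-C4 is less advanced than C8-H1. Set beside the bond that ethanol gives up, at the transition state, C1-H1 is further along than C1-C4.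

The summit corresponds to a 42.0 kcal/mol barrier in electronic energy above the complex of the two partners at B3LYP-D3(BJ)/def2-SVP in the gas phase. On the same geometries the second method gives a 41.4 kcal/mol barrier in electronic energy above the complex of the two partners at ωB97M-V/def2-TZVP//B3LYP-D3(BJ)/def2-SVP in the gas phase.

Past the top, the place to watch is the distance between C1 and C4, along with what remains between C1 and its former hydrogen. The calculation finds that 75% into the stretch of the path in which the bonds change, the electronic energy at B3LYP-D3(BJ)/def2-SVP in the gas phase stands at 16.4 kcal/mol above the complex of the two partners; C1-C4 is 2.21 Å long (bond order 0.69), C8-H1 is 1.11 Å long (0.93), C1-H1 is 2.26 Å long (0.03).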